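I start with the bonds in `FC(F)(F)OC[C:5]#[CH:1].C[S:7][OH:6]>>C[S@@:7]([C:5](COC(F)(F)F)=[CH2:1])=[O:6]`: C1-H6 forms, C5-S7 forms, O6-H6 breaks. That makes two bonds to build and one to break. Now I read the atoms. C1 is the terminal carbon of the alkyne and carries its own hydrogen. C5 carries the methylene that leads through oxygen to the trifluoromethyl group. S7 carries a methyl group and O6, and O6 carries H6. In the product, the former H6 sits on C1, beside the hydrogen that was already there. S7 sits on C5 and still holds its methyl group and O6. C1-C5 is drawn triple on the left and double on the right, and O6-S7 single on the left and double on the right. The step drawn here, read from left to right, is a syn addition of a sulfenic acid to an alkyne over five centres, giving the vinyl sulfoxide.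

I have three questions. How high is the barrier of this step? From which starting point do I count it? How far does the number move when the method changes?

I fix the convention now: the level is ωB97M-V/def2-TZVP//B3LYP-D3(BJ)/def2-SVP in the gas phase, the energies are given in electronic energy and a barrier is counted from the separated molecules, unless something else is named. The calculation gives a barrier of 11.6 kcal/mol in electronic energy above the separated molecules at ωB97M-V/def2-TZVP//B3LYP-D3(BJ)/def2-SVP in the gas phase.

Next, the starting point. The two partners also form a complex, and that minimum is a zero of its own. Computed from there, the same saddle point has a barrier of 18.0 kcal/mol in electronic energy above the complex of the two partners at ωB97M-V/def2-TZVP//B3LYP-D3(BJ)/def2-SVP in the gas phase. How far apart do the two zeros lie? Counted from the complex of the two partners the barrier in electronic energy at B3LYP-D3(BJ)/def2-SVP in the gas phase is 9.9 kcal/mol higher than counted from the separated molecules. The depth of the complex is no sharp number here: in a double-zeta basis close partners borrow each other's basis functions, and that lowers both the complex and the transition state by a few kcal/mol against the separated molecules.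

I leave the zero there and turn to the method. My structures stay as they are, and only the energy evaluation changes. With the saddle point and the minima on both sides kept as optimised at B3LYP-D3(BJ)/def2-SVP, the barrier in electronic energy above the separated molecules in the gas phase comes to 5.8 kcal/mol at B3LYP-D3(BJ)/def2-SVP, 6.1 kcal/mol at B3LYP-D3(BJ)/6-31G(d), 7.2 kcal/mol at B3LYP-D3(BJ)/def2-TZVP, 12.1 kcal/mol at M06-2X/def2-TZVP and 11.6 kcal/mol at ωB97M-V/def2-TZVP.

I take the changes one at a time. I keep the functional and swap the basis. Going from B3LYP-D3(BJ)/def2-SVP to B3LYP-D3(BJ)/6-31G(d)//B3LYP-D3(BJ)/def2-SVP, in electronic energy in the gas phase, moves the barrier, counted from the separated molecules, by 0.3 kcal/mol: the two values count as about the same. I keep the functional again and take the next basis. Going from B3LYP-D3(BJ)/def2-SVP to B3LYP-D3(BJ)/def2-TZVP//B3LYP-D3(BJ)/def2-SVP, in electronic energy in the gas phase, raises the barrier, counted from the separated molecules, by 1.4 kcal/mol. Now I swap the functional as well. Going from B3LYP-D3(BJ)/def2-SVP to M06-2X/def2-TZVP//B3LYP-D3(BJ)/def2-SVP, in electronic energy in the gas phase, raises the barrier, counted from the separated molecules, by 6.3 kcal/mol.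

One question remains: where does the step lead? The path has a reaction energy that comes to -17.3 kcal/mol in electronic energy between the minima at the two ends of the path at B3LYP-D3(BJ)/def2-SVP in the gas phase. The path also has a reaction energy that comes to -25.6 kcal/mol in electronic energy between the minima at the two ends of the path at ωB97M-V/def2-TZVP//B3LYP-D3(BJ)/def2-SVP in the gas phase.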